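Which bonds have to be made and which broken in `C[C:7](C)=[C:6]=O.C[C:8]#[C:9]Br>>C[C:7]1(C)[C:6](=O)[C:8](C)=[C:9]1Br`?

Two new bonds have to form, C7-C9 and C6-C8. What gives way lies inside two multiple bonds: C7-C6 drops to a single bond, and C8-C9 drops to a double bond. The step drawn here, read from left to right, is a [2+2] cycloaddition of a ketene with an alkyne to a cyclobutenone. On the left stands the ketene `C[C:7](C)=[C:6]=O`, in which C7 carries two methyl groups and C6 carries the oxygen. Beside it stands the alkyne `C[C:8]#[C:9]Br`, with a methyl group on C8 and a bromine atom on C9. On the right stands one molecule, the cyclobutenone `C[C:8]1=[C:9](Br)[C:7](C)(C)[C:6]1=O`, with a four-membered ring. That ring runs through C7, C6, C8 and C9, with C6 as its carbonyl carbon. The bromine-bearing C9 is bonded to C7, the carbon with the two methyl groups, and the methyl-bearing C8 is bonded to C6.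

Both levels are run on one set of geometries, from B3LYP-D3(BJ)/def2-SVP; electronic energies in the gas phase are used throughout; by reaction energy is meant the difference between the separate, relaxed molecules of the two sides. The reaction energy of this step is -54.1 kcal/mol at B3LYP-D3(BJ)/def2-SVP, -47.9 kcal/mol at B3LYP-D3(BJ)/def2-TZVP: a shift of +6.2 kcal/mol. Over 76 counted steps of this class, the shift has its median at +7.1 kcal/mol; +5.9 kcal/mol to +8.0 kcal/mol holds eight of ten; this step, one of those counted, lies inside that span. Given a further step of the class, the class's rule gives its reaction energy at B3LYP-D3(BJ)/def2-TZVP as the one at B3LYP-D3(BJ)/def2-SVP plus 7.1 kcal/mol, give or take 1.2 kcal/mol, that span's farthest reach from its median; that margin is on the change of level alone. For this step the rule yields -54.1 kcal/mol plus 7.1 kcal/mol, that is -47.0 kcal/mol; at B3LYP-D3(BJ)/def2-TZVP the calculation gives -47.9 kcal/mol; the difference, 0.9 kcal/mol, is inside the margin.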